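Student: How high is the barrier for opening `C#Cc1ccco1` to `C#CC=C=CC=O`, and what does the transition state look like?

Tutor: The forecaster thought first of a single unimolecular rearrangement in which a hydrogen shift and a ring opening would go hand in hand. Before following that thought, read the structures with their labels: `C#C[c:2]1[o:3][cH:7][cH:6][cH:8]1>>C#C[CH:2]=[C:8]=[CH:6][CH:7]=[O:3]`. The reactant is a five-membered ring holding one oxygen, O3, with an ethynyl group on C2. H8 sits on C8, the ring carbon next to C2. In the product the former H8 is on C2, the ring is open, O3 is a carbonyl oxygen on C7, and C8 is the middle carbon of an allene. The C2-H8 bond forms, C8-H8 breaks and C2-O3 breaks.

Now the reasoning from the structures alone. The forecaster reasoned that moving a hydrogen between two neighbouring ring carbons would be costly, since the special stabilisation of the furan ring would have to be given up. It reasoned further that the hydrogen would have to pass through a bridging arrangement between two carbons that already share a double bond. The ethynyl group was expected to help somewhat, because the forecaster thought that it could delocalise the unsaturated character developing at C2. Even so, the forecaster expected a barrier in the range of thermal furan ring fission. For the geometry, the forecaster pictured the hydrogen roughly midway in its migration, since the bridged arrangement should be the tightest part of the path. It expected the forming bond to hydrogen to be somewhat longer than the breaking one. The carbon-oxygen bond should be stretched yet still present at that point, so the forecaster expected a saddle point lying centrally between the two ends.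

Then comes the calculation, and the geometry is the place to start. H8 begins with a C8-H8 distance of 1.09 Å at the reactant end of the path. For the bond that H8 is making, the optimised saddle point has a C2-H8 distance of 1.23 Å at the transition state. On that length, the forecast of 1.35 Å for C2-H8 was 0.12 Å too long, which counts as a hit. The bond that H8 is leaving comes next, and the same structure shows a C8-H8 distance of 1.43 Å. The forecast of 1.30 Å for C8-H8 was 0.13 Å too short, which counts as a hit. The guess that the forming bond to hydrogen would be longer than the breaking one, however, did not hold. The ring bond to oxygen goes from a C2-O3 distance of 1.37 Å at the reactant end of the path to a C2-O3 distance of 1.41 Å at the transition state.

How far has each bond come? A word on terms: by bond order is meant the Wiberg bond order in the IAO basis, by charge the IAO charge, at B3LYP-D3(BJ)/def2-SVP. On that scale, C2-H8 stands at 62% of its change in bond order at the transition state, and C8-H8 stands at 67% of its change in bond order. For the ring opening, C2-O3 stands at 11% of its change in bond order. In the computed path, along the path C8-H8 changes before C2-O3, and the path runs in two stages through a single transition state, with no minimum between them. Over all three, the three forming and breaking bonds have made 47% of their change in bond order on average at the transition state. As to where the saddle point lies, the blind forecast that the transition state would be central holds: the saddle point is central.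

That leaves your question about the height. The convention is this: barriers are counted from the minimum at the reactant end of the path; unless something else is named they are given in electronic energy, in the gas phase, at ωB97M-V/def2-TZVP//B3LYP-D3(BJ)/def2-SVP. The product end lies at a 33.3 kcal/mol reaction energy in electronic energy between the minima at the two ends of the path at ωB97M-V/def2-TZVP//B3LYP-D3(BJ)/def2-SVP in the gas phase. For the climb itself the calculation finds a 76.0 kcal/mol barrier in electronic energy above the minimum at the reactant end of the path at ωB97M-V/def2-TZVP//B3LYP-D3(BJ)/def2-SVP in the gas phase. Against this number, the blind forecast of 65.0 kcal/mol for the barrier in electronic energy above the minimum at the reactant end of the path at ωB97M-V/def2-TZVP//B3LYP-D3(BJ)/def2-SVP in the gas phase was 11.0 kcal/mol too low.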